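`CCC[N+:6]([B-:7](Cl)(Cl)[CH2:3][CH:9]=[CH2:2])=[CH2:8]`

One bond to be made, C2-C8, and one to be broken, C3-B7, define the step `CCC[N+:6]([B-:7](Cl)(Cl)[CH2:3][CH:9]=[CH2:2])=[CH2:8]>>CCC[N:6]([B:7](Cl)Cl)[CH2:8][CH2:2][CH:9]=[CH2:3]`. The step drawn here, read from left to right, is a transfer of the allyl group from boron to the imine carbon within the adduct of an allylborane with an imine, over a ring of six, giving an aminoborane. The reactant is overall neutral, with a formal negative charge on B7 and a formal positive charge on N6. B7 bears two chlorine atoms, N6 and the allyl group, which is attached through its methylene carbon C3. From C3 the allyl chain runs through the methine carbon C9 to the methylene end C2, and the double bond lies between C9 and C2. N6 carries a propyl group and a double bond to C8, a methylene carbon. In the same step, N6-C8 and C2-C9 each drop to a single bond, and C9-C3 rises to a double bond. At the saddle point the reacting atoms form a ring of six atoms, in the boat form. In the product, the new bond gives N6 a chain of four carbon atoms ending in a terminal alkene, and B7, now uncharged, bears N6 and two chlorine atoms. Electronic energies in the gas phase, barriers from the reactant at its lowest located minimum; both levels on geometries from B3LYP-D3(BJ)/def2-SVP. +0.9 kcal/mol: by so much this step's barrier moves from M06-2X/def2-TZVP, 17.9 kcal/mol, to ωB97M-V/def2-TZVP, 18.8 kcal/mol. Computed alike, 192 steps of its class show a median move of +0.9 kcal/mol; the middle eight tenths reach from +0.5 kcal/mol to +1.2 kcal/mol: this step lies inside that span. The class's median added to the barrier at M06-2X/def2-TZVP estimates the barrier at ωB97M-V/def2-TZVP for a next step computed alike, 0.4 kcal/mol being the allowance: of the steps counted, eight of ten or more bear that out. Before anything is added, this step's two barriers stand 0.9 kcal/mol apart; the sum with the median is 18.8 kcal/mol, 0.0 kcal/mol the distance left: within the allowance. This step is itself among the 192 steps counted.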